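`C/[N:9]=[N+:4](\C)[N-:5]C(=O)C(F)(F)F.COC(=O)C[C:1]#[CH:3]`

I start with what sits on the reacting atoms. N5 carries a trifluoroacetyl group and the formal negative charge. N4 is bonded to N5 and to N9, and it carries a methyl group and the formal positive charge. N9 carries a methyl group too. In the other partner, C3 is the terminal alkyne carbon and keeps its hydrogen. C1 carries a methylene, and the methyl ester lies behind that methylene.

The reaction as drawn is `C/[N:9]=[N+:4](\C)[N-:5]C(=O)C(F)(F)F.COC(=O)C[C:1]#[CH:3]>>COC(=O)C[C:1]1=[CH:3][N:5](C(=O)C(F)(F)F)[N:4](C)[N:9]1C`.

As drawn, from left to right, this step is a 1,3-dipolar cycloaddition of an azimine to an alkyne.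

Now I read off the bonds. N9-C1 forms. N5-C3 forms. N9-N4 drops to a single bond. C1-C3 is drawn triple on the left and double on the right. The product holds a five-membered ring.

What could be said before any calculation? The forecaster reasoned that the trifluoroacetyl group would stabilize the dipole and make N5 a poorer nucleophile, which should push the barrier up. It reasoned that the methylene would insulate the ester from the triple bond, so the alkyne should stay unactivated. The forecaster expected a barrier typical of a dipole with an unactivated alkyne. The forecaster reasoned that two strong carbon-nitrogen sigma bonds would be gained for one alkyne pi bond and the pi system of the dipole, so the step should release energy. It expected the loss of the acyl-stabilized dipole and the weak nitrogen-nitrogen single bonds to temper that gain.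

I turn to the calculation. The level is ωB97M-V/def2-TZVP//B3LYP-D3(BJ)/def2-SVP in the gas phase and the energies are given in electronic energy, unless something else is named; a barrier is counted from the separated molecules. I take the barrier first, and the calculation gives an 11.2 kcal/mol barrier in electronic energy above the separated molecules at ωB97M-V/def2-TZVP//B3LYP-D3(BJ)/def2-SVP in the gas phase. The blind forecast of 17.0 kcal/mol for the barrier in electronic energy above the separated molecules at ωB97M-V/def2-TZVP//B3LYP-D3(BJ)/def2-SVP in the gas phase came out 5.8 kcal/mol too high.

Next I move the starting point to the complex. From there I get a 21.8 kcal/mol barrier in electronic energy above the complex of the two partners at ωB97M-V/def2-TZVP//B3LYP-D3(BJ)/def2-SVP in the gas phase. I want the distance between the two zeros now. Counted from the complex of the two partners the barrier in electronic energy at B3LYP-D3(BJ)/def2-SVP in the gas phase is 14.4 kcal/mol higher than counted from the separated molecules. The depth of the complex is no sharp number here: in a double-zeta basis close partners borrow each other's basis functions, and that lowers both the complex and the transition state by a few kcal/mol against the separated molecules.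

Now I keep the structures and change the level. Keeping the structures of the saddle point and of the minima on both sides as B3LYP-D3(BJ)/def2-SVP gave them, the barrier in electronic energy above the separated molecules in the gas phase is 3.4 kcal/mol at B3LYP-D3(BJ)/def2-SVP, 2.9 kcal/mol at B3LYP-D3(BJ)/6-31G(d), 9.6 kcal/mol at PBE0-D3(BJ)/def2-TZVP, 7.7 kcal/mol at ωB97X-D/def2-SVP and 11.2 kcal/mol at ωB97M-V/def2-TZVP. I take each shift on its own. In electronic energy in the gas phase, the change from B3LYP-D3(BJ)/def2-SVP to B3LYP-D3(BJ)/6-31G(d)//B3LYP-D3(BJ)/def2-SVP moves the barrier, counted from the separated molecules, by 0.5 kcal/mol, which counts as about the same. Next, in electronic energy in the gas phase, the change from B3LYP-D3(BJ)/def2-SVP to ωB97X-D/def2-SVP//B3LYP-D3(BJ)/def2-SVP raises the barrier, counted from the separated molecules, by 4.2 kcal/mol. Then, in electronic energy in the gas phase, the change from B3LYP-D3(BJ)/def2-SVP to PBE0-D3(BJ)/def2-TZVP//B3LYP-D3(BJ)/def2-SVP raises the barrier, counted from the separated molecules, by 6.2 kcal/mol.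

Last comes the medium, with four continuum models in turn. Going from the gas phase to a conductor-like polarizable continuum model of toluene at B3LYP-D3(BJ)/def2-SVP, in electronic energy, raises the barrier, counted from the separated molecules, by 4.8 kcal/mol. Next, going from the gas phase to the SMD (solvation model based on density) continuum model of toluene at B3LYP-D3(BJ)/def2-SVP, in electronic energy, raises the barrier, counted from the separated molecules, by 3.6 kcal/mol. Then, going from the gas phase to a conductor-like polarizable continuum model of acetonitrile at B3LYP-D3(BJ)/def2-SVP, in electronic energy, raises the barrier, counted from the separated molecules, by 8.7 kcal/mol. Finally, going from the gas phase to the SMD (solvation model based on density) continuum model of acetonitrile at B3LYP-D3(BJ)/def2-SVP, in electronic energy, raises the barrier, counted from the separated molecules, by 8.0 kcal/mol.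

Where does the step lead? I find a reaction energy of -61.4 kcal/mol in electronic energy between the separate, relaxed molecules of the two sides at ωB97M-V/def2-TZVP//B3LYP-D3(BJ)/def2-SVP in the gas phase. The blind forecast of -38.0 kcal/mol for the reaction energy in electronic energy between the separate, relaxed molecules of the two sides at ωB97M-V/def2-TZVP//B3LYP-D3(BJ)/def2-SVP in the gas phase came out 23.4 kcal/mol too high. The path has a reaction energy of -44.8 kcal/mol in electronic energy between the minima at the two ends of the path at ωB97M-V/def2-TZVP//B3LYP-D3(BJ)/def2-SVP in the gas phase. The path also has a reaction energy of -45.2 kcal/mol in electronic energy between the minima at the two ends of the path at B3LYP-D3(BJ)/def2-SVP in the gas phase.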